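A: Start at the reactant end, with every bond still as drawn. The molecule is `CC1CC(=O)O1`, with labels `C[CH:1]1[O:6][C:7](=O)[CH2:3]1`. It is a ring of four atoms: C1, O6, C7 and C3. C1 carries a methyl group, and C7 carries the carbonyl oxygen outside the ring.

B: And the products?

A: `C=CC` and `O=C=O`. The whole change is `C[CH:1]1[O:6][C:7](=O)[CH2:3]1>>C[CH:1]=[CH2:3].O=[C:7]=[O:6]`. Two ring bonds go: C3-C7 breaks, and C1-O6 breaks. The other two ring bonds stay and change their character: C1-C3 rises to a double bond, and C7-O6 rises to a double bond.

B: So all four reacting atoms are the ring itself, and one molecule turns into two. What do you want to know from the path?

A: Three things. Where does the transition state lie along the bond changes? How high is it? And how do the two breaking bonds stand at each place we look at?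

B: Then fix the conventions.

A: For the energies, unless something else is named, an energy here is an electronic energy at B3LYP-D3(BJ)/def2-SVP in the gas phase, and a barrier is counted from the minimum at the reactant end of the path. For the bonds, the bond orders are of Wiberg's kind, in the IAO basis and the charges are IAO charges.

B: Take a place near the start of the stretch. Look at the two ring bonds that have to go, their lengths and their bond orders.

A: The calculation gives that at 4% of the stretch of the path in which the bonds change the electronic energy at B3LYP-D3(BJ)/def2-SVP in the gas phase is 9.4 kcal/mol above the minimum at the reactant end of the path, with C3-C7 at 1.53 Å (bond order 0.93), C1-O6 at 1.70 Å (0.79).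

B: Now on to the top. Where is it?

A: According to the calculation, the transition state comes at 53% of the stretch of the path in which the bonds change. As for its character, judged by how far the bond changes have come, the transition state is central.

B: How do the two breaking bonds stand against each other there?

A: In the computed bond orders, at the transition state, C1-O6 is further along than C3-C7. Each bond also has its own midpoint on the path: C1-O6 is half changed at 40% of the stretch of the path in which the bonds change, and C3-C7 is half changed at 58% of that stretch.

B: Is there any pause between them, a plateau or a second hump?

A: On that, along the path the bonds change in one stage.

B: Then the height.

A: The path's own geometry level yields a barrier of 37.1 kcal/mol in electronic energy above the minimum at the reactant end of the path at B3LYP-D3(BJ)/def2-SVP in the gas phase. A single-point energy on the same geometries yields a barrier of 41.3 kcal/mol in electronic energy above the minimum at the reactant end of the path at ωB97M-V/def2-TZVP//B3LYP-D3(BJ)/def2-SVP in the gas phase.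

B: Go past the top, toward the product end. The same two distances are what to watch. What is left of each bond there, and where is the energy?

A: The calculation gives that at 75% of the stretch of the path in which the bonds change the electronic energy at B3LYP-D3(BJ)/def2-SVP in the gas phase is 27.4 kcal/mol above the minimum at the reactant end of the path, with C3-C7 at 2.00 Å (bond order 0.24), C1-O6 at 2.26 Å (0.04).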